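The groups at the reacting atoms of this step can be read straight off `NC1[CH2:8][CH:4]1[OH:9].[H]/[N:1]=[CH:6]/C>>C[CH:6]([NH2:1])[CH2:8]C(N)[CH:4]=[O:9]`: a hydroxyl group on C4, an amino group on the ring carbon bonded to both C4 and C8, and a methyl group on C6. What is called its class here: steps of two public data sets, computed anew, whose bonds form, break and change in order between the same elements and in the same pattern as this one's.

The ring partner, `NC1[CH2:8][CH:4]1[OH:9]`, is a cyclopropane. Its three ring carbons are C4, C8 and the unlabelled carbon that carries the amino group. C4 bears one hydrogen beside its hydroxyl group, whose oxygen and hydrogen are O9 and H9, and C8 is a plain methylene with two hydrogens. The amino group sits on neither carbon of the ring bond that breaks, but on their common neighbour. The other molecule, `[H]/[N:1]=[CH:6]/C`, is an imine with one hydrogen on N1 and, on C6, one hydrogen and the methyl group.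

Two bonds form, two break, and two others change order. In the ring, C8-C4 breaks, which opens the cyclopropane, while C8 stays attached to the amino-bearing carbon. C6-C8 forms, joining that methylene to the imine carbon. On the hydroxyl group O9-H9 breaks, and N1-H9 forms, so H9 ends up on the imine nitrogen. C4-O9 rises to a double bond, and C6-N1 drops to a single bond. At the saddle point the reacting atoms C6, C8, C4, O9, H9 and N1 form a ring of six atoms.

The product, `C[CH:6]([NH2:1])[CH2:8]C(N)[CH:4]=[O:9]`, is an open chain with an aldehyde at C4 and a new primary amino group on C6, which now also bears C8.

Geometries from B3LYP-D3(BJ)/def2-SVP; on them electronic energies in the gas phase, barriers from the separated molecules. The barrier of this step: 32.4 kcal/mol at B3LYP/def2-SVP; 26.3 kcal/mol at B3LYP-D3(BJ)/def2-SVP; the move, -6.1 kcal/mol. Over 130 steps of the class, computed alike, that change has a median of -6.7 kcal/mol; its middle eight tenths run from -8.1 kcal/mol to -5.5 kcal/mol: this step lies inside that span. What to allow for on a next step of this class computed alike: 1.4 kcal/mol around the barrier at B3LYP/def2-SVP with the class's median added, as in eight of ten or more of these steps. For this step too the sum came within the allowance: 25.7 kcal/mol, 0.6 kcal/mol from its barrier at B3LYP-D3(BJ)/def2-SVP; taken as it is, the barrier at B3LYP/def2-SVP misses that at B3LYP-D3(BJ)/def2-SVP by 6.1 kcal/mol; this step is one of the 130 steps counted.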